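`COc1ccc([C:1]2=[C:4](C#N)[C@H:3]3O[C@@H:9]2[CH:7]=[CH:6]3)cc1`

The reactant carries a para-methoxyphenyl group on C1 and a cyano group on C4, the two carbons of one ring double bond, while the neighbouring carbons C9 and C3 each bear one hydrogen and the bridging oxygen. The reaction as drawn is `COc1ccc([C:1]2=[C:4](C#N)[C@H:3]3O[C@@H:9]2[CH:7]=[CH:6]3)cc1>>COc1ccc([C:1]#[C:4]C#N)cc1.o1[cH:3][cH:6][cH:7][cH:9]1`. As drawn, from left to right, this step is a retro-Diels-Alder loss of an alkyne from a 7-oxanorbornadiene to a furan.

C3 and C9 are the two bridgeheads of the bicyclic skeleton. One oxygen atom links them directly, and two carbon bridges link them as well: C4 and C1 on one side, C6 and C7 on the other. Each carbon bridge holds one double bond. C1-C4 carries the two substituents, whereas C6-C7 carries one hydrogen on each atom. The carbons C1, C4, C3, C6, C7 and C9 form a six-membered ring, and the oxygen spans this ring between C3 and C9, giving two five-membered rings that share the oxygen. The para-methoxyphenyl group stands on C1, which is bonded to C9, and the cyano group stands on C4, which is bonded to C3.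

The bonds C3-C4 and C9-C1 break. C1-C4 rises to a triple bond, C3-C6 and C7-C9 each rise to a double bond, and C6-C7 drops to a single bond. The new alkyne has C1 bearing the para-methoxyphenyl group and C4 bearing the cyano group across the triple bond. The new furan ring contains the oxygen between C3 and C9, and each of the four ring carbons bears one hydrogen.

B3LYP-D3(BJ)/def2-SVP, gas phase, for energies, geometries and harmonic frequencies alike; in this class one molecule passes through the saddle point, and both barriers count from the reactant at its lowest located minimum. Added here is the change in zero-point energy, the energy that a molecule's vibrations keep even at absolute zero. 33.5 kcal/mol in electronic energy, 31.1 kcal/mol with zero-point energy: a correction of -2.4 kcal/mol. Over 196 counted reactions of the class: a median of -2.9 kcal/mol, -3.4 kcal/mol to -2.3 kcal/mol for four in five. What to try on a further reaction of the class: take off 2.9 kcal/mol, allow a margin of 0.6 kcal/mol; at least four cases in five stayed inside that. Here: 33.5 kcal/mol less 2.9 kcal/mol leaves 30.6 kcal/mol, against 31.1 kcal/mol computed: 0.5 kcal/mol apart, inside the margin.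

How often such an estimate holds was counted on some computed cases of the class; for further cases it may hold less often.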